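A: The forecaster saw the structures and the list of bonds that change. It saw none of the calculation's numbers.

B: Show me what it had in front of it.

A: The step as drawn is `C1CCC[NH+:8]1[C@]([O-:4])(COC(N/C=C/C=C)=O)OCC(F)(F)F.[O:2]=[c:10]1[nH:7]cccc1>>C(=C\C=C)/NC(=O)OC[C@]([OH:4])(OCC(F)(F)F)[N:8]1CCCC1.c1[n:7][c:10]([OH:2])ccc1`.

B: What can anyone read off that?

A: On the left, one carbon of the substrate carries O4 with a negative charge and N8 with a positive charge, and H8 sits on N8. In the pyridone, H7 sits on N7, and O2 is the carbonyl oxygen on C10. On the right, the former H7 is on O4, the former H8 is on O2, and both molecules are neutral. Two bonds form, O4-H7 and H8-O2, and two break, N8-H8 and N7-H7.

A: The step is a proton relay through 2-pyridone that turns a zwitterionic tetrahedral adduct into the neutral form.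

B: How did the forecaster reason toward a barrier?

A: The forecaster reasoned that the charge-separated reactant would be poorly stabilised in the gas phase. It thought O4 a very strong base and N8-H8 a rather acidic ammonium. The forecaster concluded that removing the charges should be strongly downhill. It expected the two partners to hold both protons in place with little reorganisation. It expected the cost to come mainly from tightening the ring and from shortening the distance between N8 and O2.

B: And the bonds to H8?

A: Because the step should be exothermic, the forecaster expected an early transition state for H8. It expected H8 to remain closer to N8 than to O2. It expected N8-H8 to be only moderately stretched.

B: Then the calculation. What does it rest on?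

A: Gas-phase electronic energy is meant, measured from the path's first minimum; at the reactant end the molecules form a single complex. The source of both geometries and energies is a neural network potential, OrbMol v2.

B: Where do the products lie, and how high is the climb?

A: The products come with a -1.8 kcal/mol reaction energy between the path's two minima, the products lying together as one complex. At this level, and between those minima, the step is less downhill than the forecaster expected. For the climb itself, the calculation shows a 4.2 kcal/mol barrier. The blind guess of 2.5 kcal/mol for the barrier was 1.7 kcal/mol too low. One arrangement and conformer of the partners was followed, and a lower one is not ruled out.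

B: Now the bonds. Take H7.

A: The bond orders are Wiberg values, from GFN2-xTB. The reactant has N7-H7 measuring 1.05 Å at the path's reactant end. The saddle point carries N7-H7 measuring 1.36 Å at the transition state and a bond order of 0.36 for N7-H7. On the oxygen side of H7, the transition state has O4-H7 at 1.15 Å at the transition state and a bond order of 0.51 for O4-H7, and the product has an O4-H7 length of 0.99 Å at the product end.

B: And O2-C10, inside the pyridone?

A: The saddle point gives a bond order of 1.37 for O2-C10 at the saddle.

B: That leaves H8. What about N8-H8?

A: In the reactant, the computed structure shows an N8-H8 distance of 1.04 Å at the path's start. The saddle point has a bond order of 0.67 for N8-H8 in the transition structure and N8-H8 measuring 1.11 Å in the transition structure. The forecast of 1.18 Å for N8-H8 lay 0.07 Å too long.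

B: And H8-O2?

A: The product has an H8-O2 length of 1.01 Å at the path's end. The transition state has a bond order of 0.22 for H8-O2 in the transition structure and H8-O2 measuring 1.44 Å at the saddle point. The guess of 1.38 Å for H8-O2 lay 0.06 Å too short. The potential stands in for ωB97M-V with def2-TZVPD. To agree with DFT on like steps, the energy of the saddle point was lowered by three tenths of a kcal/mol. Electronic energies hold no zero-point energy, and a hydrogen moves in this step.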